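`O=[C:7]1[CH:3]=[C:4](c2ccncc2)[C@@H:8]1F>>O=[C:7]=[CH:3]/[C:4](c1ccncc1)=[CH:8]\F`

`CC(=O)O[C:4]1=[CH:3][C:7](=O)[C@@H:8]1F>>CC(=O)O/[C:4]([CH:3]=[C:7]=O)=[CH:8]/F`

As drawn, from left to right, either reaction is an electrocyclic ring opening of a cyclobutenone to a vinylketene.

One thing differs between the two structures: the group on C4, a pyridine ring bonded through a ring carbon in the 4-pyridyl member and an acetate ester bonded through its single-bonded oxygen in the acetoxy member. Each reactant is a four-membered ring of carbon atoms with a ketone and one ring double bond, a cyclobutenone. Going round the ring, C7 is the carbonyl carbon, bonded to C3 and C8; C3 carries a hydrogen and is double-bonded to C4; C4 is single-bonded to C8; C8 carries the fluorine and a hydrogen. In both reactions C7-C8 breaks, and the ring opens. C7-C3 rises to a double bond, C4-C8 rises to a double bond, and C3-C4 drops to a single bond. The varied group sits on an atom that is neither end of the breaking bond, right next to C8, which is one end of it. The products are open-chain vinylketenes: C7 is now the central ketene carbon, and C8 is an alkene carbon bearing the fluorine.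

Which barrier is the lower is said only for gaps over 1.0 kcal/mol; a barrier means, for both members, the height above the reactant at its lowest located minimum; electronic energy and the gas phase hold for every barrier here; each structure is the one optimised at B3LYP-D3(BJ)/def2-SVP, whatever the level of its energy.

The 4-pyridyl member comes to a barrier of 33.8 kcal/mol at B3LYP-D3(BJ)/def2-SVP, the acetoxy member to one of 31.7 kcal/mol: the acetoxy member has the lower one, by 2.1 kcal/mol.

At ωB97M-V/def2-TZVP the barrier is 36.9 kcal/mol for the 4-pyridyl member and 35.9 kcal/mol for the acetoxy member; the gap, 1.0 kcal/mol, is too close to call.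

With the change of level the 4-pyridyl member's barrier moves by +3.1 kcal/mol and the acetoxy member's by +4.2 kcal/mol; the gap, the acetoxy member's barrier less the 4-pyridyl member's, goes from -2.1 kcal/mol to -1.0 kcal/mol: a move of 1.1 kcal/mol.

For the 350 pairs counted in this class, which 307 reactions make up, 3.1 kcal/mol is the median size of a barrier's move and 0.5 kcal/mol that of a gap's; eight of ten gaps move by 0.9 kcal/mol or less; among the 237 pairs with a called gap at B3LYP-D3(BJ)/def2-SVP the order is the same at ωB97M-V/def2-TZVP for 192, the other way round for none and too close to call for 45; the count holds this pair too.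

With a further pair of the class in view, the gap at B3LYP-D3(BJ)/def2-SVP carries over to ωB97M-V/def2-TZVP as it is, within 0.9 kcal/mol in eight cases of ten; a barrier by itself moves by 3.1 kcal/mol in the median, at least twice as far as a gap (0.5 kcal/mol); the 0.9 kcal/mol comes from the spread of the gaps' moves and holds nothing of the error of either level.

For this pair the gap's move is 1.1 kcal/mol: beyond the 0.9 kcal/mol of eight in ten; the order of the two is called at B3LYP-D3(BJ)/def2-SVP and too close to call at ωB97M-V/def2-TZVP.

How often such an estimate holds was counted on some computed cases of the class; for further cases it may hold less often.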